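Seeing `FC(F)(F)Oc1ccc[n:8][c:1]1[N:9]=[N+:3]=[N-:2]>>FC(F)(F)Oc1ccc[n:8]2[n:2][n:3][n:9][c:1]12`, the forecaster reasoned that the main cost would lie in bending the linear azide and bringing N2 into bonding range of N8. It expected the six-membered ring to give up part of its electronic character before the new ring was established.

As drawn, from left to right, this step is an azide-tetrazole ring closure.

What do the structures show? The azide chain runs from C1 through N9 and N3 to its end atom N2. C1 stands between the ring nitrogen N8 and the ring carbon that bears the trifluoromethoxy group. N8-N2 is the one bond drawn as new. In the drawn product, a five-membered ring of four nitrogens and one carbon is fused to the six-membered ring.

What should the closure cost? The forecaster reasoned that N8 would act as the nucleophile. It argued that the trifluoromethoxy group would withdraw electron density from the ring. A weaker donor at N8 should then raise the barrier slightly. It reasoned as well that the same group would push the azide chain toward the N8 side of C1, and that the conformational cost should be small. From these effects the forecaster inferred a figure for the barrier.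

What should the saddle point look like? The forecaster pictured the forming bond still stretched there and the azide already clearly bent. It assumed that bond formation and the electronic change in the rings would both be in progress and incomplete, and it concluded that the transition state would be central.

How high is the climb in the calculation? Unless something else is named, an energy here is a free energy (low modes after Grimme, 1 atm) at ωB97M-V/def2-TZVP on geometries from B3LYP-D3(BJ)/def2-SVP in the gas phase, and a barrier is counted from the minimum at the reactant end of the path. For this closure the calculation gives a barrier in free energy (low modes after Grimme, 1 atm) above the minimum at the reactant end of the path at ωB97M-V/def2-TZVP//B3LYP-D3(BJ)/def2-SVP in the gas phase that comes to 22.5 kcal/mol. The blind forecast of 24.0 kcal/mol for the barrier in free energy (low modes after Grimme, 1 atm) above the minimum at the reactant end of the path at ωB97M-V/def2-TZVP//B3LYP-D3(BJ)/def2-SVP in the gas phase was 1.5 kcal/mol too high, which counts as a hit.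

How do the two ends of the path compare? The azide and the closed ring are separated by a 0.5 kcal/mol reaction energy in free energy (low modes after Grimme, 1 atm) between the minima at the two ends of the path at ωB97M-V/def2-TZVP//B3LYP-D3(BJ)/def2-SVP in the gas phase. The path runs in one stage.

How stretched is the forming bond? The optimised structures have N8-N2 at 1.35 Å at the product end of the path and N8-N2 at 1.97 Å at the transition state. The forecast of 2.00 Å for N8-N2 was 0.03 Å too long, which counts as a hit.

How far have the bonds come at the top of the climb? The bond orders are of Wiberg's kind, in the IAO basis and the charges are IAO charges, at B3LYP-D3(BJ)/def2-SVP. The forming bond shows a bond order of 0.46 for N8-N2 at the transition state, and N8-N2 stands at 37% of its change in bond order. Along the chain, the structure has a bond order of 1.19 for C1-N9 and a bond order of 2.09 for N3-N2. The blind forecast that the transition state would be central does not hold: the saddle point is early.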